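Let us put the step on the board and read it from the left: `Clc1ccc(C(c2ccc(Cl)cc2)(c2c[nH]nn2)[OH:6])cc1.CN(C)c1cc[n+:9]([C:4](C)=O)cc1.C[C:1](=O)[O-:8]>>C[C:4](=O)[O:6]C(c1ccc(Cl)cc1)(c1ccc(Cl)cc1)c1c[nH]nn1.C[C:1](=O)[OH:8].CN(C)c1cc[n:9]cc1`.

O6-C4 forms and H6-O8 forms; in the same step C4-N9 breaks and O6-H6 breaks. In kind, the step is an acyl transfer from an acyl pyridinium ion to an alcohol, with a carboxylate taking the proton.

Now let us see which groups stand around these atoms. C4 carries a methyl group and a carbonyl oxygen, and its third neighbour is N9, the ring nitrogen that bears the formal positive charge in the acetyl dimethylaminopyridinium. The ring carbon para to N9 bears the dimethylamino group. O6 is the hydroxyl oxygen of the substrate, with H6 on it. The carbon bonded to O6 carries two para-chlorophenyl rings and a third ring with three adjacent nitrogens, and it has no hydrogen of its own. O8 is the oxygen of the acetate that bears the formal negative charge, and C1 is the carboxylate carbon beside it.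

Look at how the changes share their atoms. O6 stands in O6-C4 and in O6-H6, C4 stands in O6-C4 and in C4-N9, and H6 stands in O6-H6 and in H6-O8. How long is O6-C4 at the saddle point? How long is C4-N9 there? And where does H6 stand between O6 and O8?

We take the two bonds that break, as they are on the left of the arrow. The calculation shows C4-N9 measuring 1.46 Å at the path's start and an O6-H6 distance of 1.02 Å at the path's reactant end. Now the saddle point: the optimised structure shows lengths of 1.98 Å for O6-C4 and 1.02 Å for H6-O8 and 1.53 Å for C4-N9 and 1.56 Å for O6-H6 in the transition state. Across the arrow, the two new bonds show O6-C4 at 1.35 Å at the path's product end and an H6-O8 distance of 0.97 Å in the path's last minimum.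

Lengths are one measure; what about the bonding in each of these at the saddle point? One note for the board: Wiberg bond orders are those of GFN2-xTB. Around C4 we find a bond order of 0.35 for O6-C4 at the saddle and a bond order of 0.83 for C4-N9. Around H6 we find a bond order of 0.14 for O6-H6 and a bond order of 0.70 for H6-O8. Inside the acetate we read a bond order of 1.20 for C1-O8.

With the geometry on the board, we can ask how high this step is and where it comes out. For the energies, numbers mean gas-phase electronic energy, counted from the reactant-side minimum; in that minimum the molecules lie together as a single complex. The origin of the energies and geometries is OrbMol v2 (a neural network potential). The potential was trained to match ωB97M-V with def2-TZVPD. A small network taught on like steps at the potential's target DFT level adjusted the electronic energies and left the geometries unchanged. The calculation shows an activation barrier of 8.8 kcal/mol. For the step as a whole there is a reaction energy that comes to -11.4 kcal/mol, from the first minimum to the last, the products lying together as one complex. The barrier is counted from a single conformer and arrangement of the partners, and a lower one is not ruled out. Zero-point energy is not part of the electronic energies, while a hydrogen moves in this step. The path ends with the pyridine off the carbon, and a shallow adduct in between cannot be ruled out at the reference level.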